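`N#C[C:5]([CH:9]=[CH2:7])=[CH2:8].C1CC1[CH:6]=[S:3]`

C7-C6 and C8-S3 are the bonds that have to be made in `N#C[C:5]([CH:9]=[CH2:7])=[CH2:8].C1CC1[CH:6]=[S:3]>>N#C[C:5]1=[CH:9][CH2:7][C@H:6](C2CC2)[S:3][CH2:8]1`, and no bond has to be broken outright. As drawn, from left to right, this step is a hetero-Diels-Alder reaction of a diene with a thiocarbonyl compound. The diene, `[CH2:7]=[CH:9][C:5](=[CH2:8])C#N`, is an open chain of four carbons, C7, C9, C5 and C8, in which C7 and C8 are methylene ends joined by double bonds to C9 and C5. C9 carries one hydrogen, and C5 carries the cyano group. The thiocarbonyl compound, `[S:3]=[CH:6]C1CC1`, has its double bond between C6 and S3; C6 carries one hydrogen and a cyclopropyl group, and S3 is terminal, bonded to C6 alone. C7-C6 joins one methylene end of the diene to the thiocarbonyl carbon, and C8-S3 joins the other methylene end to sulfur. C7-C9, C5-C8 and C6-S3 each drop to a single bond, and C9-C5 rises to a double bond. The product, `N#C[C:5]1=[CH:9][CH2:7][C@H:6](C2CC2)[S:3][CH2:8]1`, is a six-membered ring of five carbons and one sulfur atom. C6 is now a stereocentre, bearing S3, C7, its hydrogen and the cyclopropyl group, and S3 now bears C6 and C8. Barriers from the separated molecules, in electronic energy, in the gas phase, on geometries optimised at B3LYP-D3(BJ)/def2-SVP. This step's barrier reads 5.1 kcal/mol at B3LYP-D3(BJ)/def2-SVP and 11.3 kcal/mol at ωB97M-V/def2-TZVP, a move by +6.2 kcal/mol. In its class the 148 steps computed alike have a median move of +6.1 kcal/mol; eight of ten are found in the span from +3.9 kcal/mol to +7.2 kcal/mol: this step lies inside that span. The class's median added to the barrier at B3LYP-D3(BJ)/def2-SVP estimates the barrier at ωB97M-V/def2-TZVP for a next step computed alike, 2.2 kcal/mol being the allowance: it held in eight of ten or more of these steps. Left as it stands, this step's 5.1 kcal/mol at B3LYP-D3(BJ)/def2-SVP lies 6.2 kcal/mol from its barrier at ωB97M-V/def2-TZVP; once the median is added the distance is 0.1 kcal/mol (the sum: 11.2 kcal/mol): within the allowance. None of the 148 steps counted is this step.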